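Question: how high is the barrier of the step below, and which number does that word stand for?

In `C/[CH:9]=[N+:6](/C)[O-:8]`, C9 carries a methyl group and a hydrogen and is double-bonded to N6, which carries a second methyl group and the negatively charged O8. In `O=C(C(F)(F)F)[C:1]1=[CH:5]CCC1`, C1 carries the trifluoroacetyl group and C5 a hydrogen, and both atoms belong to a five-membered ring. The reaction as drawn is `C/[CH:9]=[N+:6](/C)[O-:8].O=C(C(F)(F)F)[C:1]1=[CH:5]CCC1>>C[C@@H:9]1[N:6](C)[O:8][C@H:5]2CCC[C@@:1]12C(=O)C(F)(F)F`.

As drawn, from left to right, this step is a 1,3-dipolar cycloaddition of a nitrone to an alkene. The ring that holds the reacting double bond sits under the dipole's middle atom, and the group on that ring's reacting carbon points away from that atom.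

Two bonds form, C9-C1 and O8-C5, while C9-N6 and C1-C5 each drop to a single bond. The reacting atoms of the transition state form a ring of five atoms, and the carbonyl of the trifluoroacetyl group is s-cis to the reacting C1-C5 double bond.

The forecaster reasoned that the trifluoroacetyl group would withdraw electrons from the alkene and lower the barrier. The forecaster expected the change of C1 into a quaternary centre to raise the barrier again, and it expected the same of the puckering of the ring. On the energy of the whole step, the forecaster reasoned that trading a carbon-carbon pi bond and the dipole for two new single bonds would release energy. It expected the fused rings and the quaternary carbon to reduce that gain, and it expected the lost conjugation between alkene and ketone to add a further cost.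

For the numbers that now come, here the level is ωB97M-V/def2-TZVP//B3LYP-D3(BJ)/def2-SVP in the gas phase, energies are told in electronic energy and a barrier is measured from the separated molecules, save where something else is named. The calculation assigns the step a 12.4 kcal/mol barrier at ωB97M-V/def2-TZVP//B3LYP-D3(BJ)/def2-SVP in the gas phase, in electronic energy, above the separated molecules. The blind forecast of 15.0 kcal/mol for the barrier in electronic energy above the separated molecules at ωB97M-V/def2-TZVP//B3LYP-D3(BJ)/def2-SVP in the gas phase proved 2.6 kcal/mol too high.

That figure is only the first of several for one saddle point. The next kind of energy brings a 14.1 kcal/mol barrier at ωB97M-V/def2-TZVP//B3LYP-D3(BJ)/def2-SVP in the gas phase, in electronic energy with zero-point energy, above the separated molecules. Then comes a 13.5 kcal/mol barrier at ωB97M-V/def2-TZVP//B3LYP-D3(BJ)/def2-SVP in the gas phase, in enthalpy, above the separated molecules. Free energy brings a 28.1 kcal/mol barrier at ωB97M-V/def2-TZVP//B3LYP-D3(BJ)/def2-SVP in the gas phase, in free energy (harmonic, 1 atm), above the separated molecules.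

The treatment of low modes after Grimme gives each vibration an entropy between that of a harmonic oscillator and that of a free rotor, the closer to the rotor the softer the vibration, while zero-point energy and enthalpy stay harmonic. This treatment yields a 28.5 kcal/mol barrier at ωB97M-V/def2-TZVP//B3LYP-D3(BJ)/def2-SVP in the gas phase, in free energy (low modes after Grimme, 1 atm), above the separated molecules.

The molar standard state comes next, and the harmonic count there yields a 26.2 kcal/mol barrier at ωB97M-V/def2-TZVP//B3LYP-D3(BJ)/def2-SVP in the gas phase, in free energy (harmonic, 1 M), above the separated molecules. The Grimme count on that standard state yields a 26.6 kcal/mol barrier at ωB97M-V/def2-TZVP//B3LYP-D3(BJ)/def2-SVP in the gas phase, in free energy (low modes after Grimme, 1 M), above the separated molecules.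

The count can also start elsewhere. From that zero the calculation finds a 19.2 kcal/mol barrier at ωB97M-V/def2-TZVP//B3LYP-D3(BJ)/def2-SVP in the gas phase, in electronic energy, above the complex of the two partners. The free-energy counterpart is a 21.9 kcal/mol barrier at ωB97M-V/def2-TZVP//B3LYP-D3(BJ)/def2-SVP in the gas phase, in free energy (harmonic, 1 M), above the complex of the two partners. Counted from the complex of the two partners the barrier in electronic energy at B3LYP-D3(BJ)/def2-SVP in the gas phase is 11.2 kcal/mol higher than counted from the separated molecules. The depth of the complex is no sharp number here: in a double-zeta basis close partners borrow each other's basis functions, and that lowers both the complex and the transition state by a few kcal/mol against the separated molecules.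

The step ends at the product `C[C@@H]1N(C)O[C@H]2CCC[C@]21C(=O)C(F)(F)F`. The step carries a reaction energy of -28.6 kcal/mol at ωB97M-V/def2-TZVP//B3LYP-D3(BJ)/def2-SVP in the gas phase, in electronic energy, between the separate, relaxed molecules of the two sides. The blind forecast of -24.0 kcal/mol for the reaction energy in electronic energy between the separate, relaxed molecules of the two sides at ωB97M-V/def2-TZVP//B3LYP-D3(BJ)/def2-SVP in the gas phase proved 4.6 kcal/mol too high. The path has a reaction energy of -18.9 kcal/mol at ωB97M-V/def2-TZVP//B3LYP-D3(BJ)/def2-SVP in the gas phase, in electronic energy, between the minima at the two ends of the path. The geometry method gives a reaction energy of -11.2 kcal/mol at B3LYP-D3(BJ)/def2-SVP in the gas phase, in electronic energy, between the minima at the two ends of the path.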